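Start with what you can read off the drawing. In `[CH2:2]=[CH:4][CH2:7][C@:5](C)([CH:8]=[CH2:9])NC(=O)OC` the carbon C5 carries four groups: a methyl group, a vinyl arm through C8, an allyl arm through C7, and a methoxycarbonylamino group. In `[CH2:2]=[CH:4][CH2:7][C@:5](C)([CH:8]=[CH2:9])C=O` a formyl group stands in the place of the methoxycarbonylamino group, and every other atom stays as it was. Where does that change sit relative to the reacting atoms? Directly on C5, an atom that loses a bond. In both members C7-C5 breaks and C2-C9 forms, C4-C7 and C5-C8 rise to double bonds, and C2-C4 and C8-C9 drop to single bonds. At the transition state the reacting atoms form a ring of six atoms, in a boat shape, in both members.

What would you predict from the structures alone? The forecaster reasoned that a group on C5 would help both the partly broken bond and the forming double bond. It expected the flat formyl group to do both jobs well. The forecaster thought the nitrogen lone pair would help as well, but that sharing it with the ester carbonyl would blunt it. The forecaster also judged that the methoxycarbonylamino group would sit badly in the boat. The forecaster concluded that the formyl member would have the lower barrier, and it guessed a size for the gap.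

What follows is electronic energy at ωB97M-V/def2-TZVP on geometries from B3LYP-D3(BJ)/def2-SVP in the gas phase wherever nothing else is named, with each barrier counted from the reactant at its lowest located minimum. The blind forecast that the formyl member would have the lower barrier holds: the barrier in electronic energy above the reactant at its lowest located minimum at ωB97M-V/def2-TZVP//B3LYP-D3(BJ)/def2-SVP in the gas phase for the methoxycarbonylamino member, 45.7 kcal/mol, is higher than that for the formyl member, 44.1 kcal/mol. As for the size of the gap, the blind forecast of 2.0 kcal/mol for the gap by which the formyl member would lie below the other, both barriers taken in electronic energy above the reactant at its lowest located minimum at ωB97M-V/def2-TZVP//B3LYP-D3(BJ)/def2-SVP in the gas phase, came out 0.4 kcal/mol too large, which counts as a hit. Stated from one member to the other, the barrier in electronic energy above the reactant at its lowest located minimum at ωB97M-V/def2-TZVP//B3LYP-D3(BJ)/def2-SVP in the gas phase of the formyl member lies 1.6 kcal/mol below that of the methoxycarbonylamino member.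

Now look inside the two transition states. By bond order is meant the Wiberg bond order in the IAO basis, by charge the IAO charge, at B3LYP-D3(BJ)/def2-SVP. Your eye belongs on C7-C5, the bond at the carbon that was changed, and then on C2-C9, the bond that forms. What does the methoxycarbonylamino member show? At the transition state of the methoxycarbonylamino member, C7-C5 is further along than C2-C9. And the formyl member? C7-C5 is further along than C2-C9 at the transition state of the formyl member. The two members are about the same in the share of its change in bond order that C2-C9 has made and the share of its change in bond order that C7-C5 has made, all at the transition state. On the position along the path, the transition state is central in both members.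

Next come the charges, beginning at the carbon that carries the group: the charge on C5 at the transition state of the methoxycarbonylamino member, 0.13 e, is more positive than that at the transition state of the formyl member, -0.03 e. At the two ends of the new bond, the charge on C2 at the transition state of the methoxycarbonylamino member, -0.28 e, is more negative than that at the transition state of the formyl member, -0.25 e, and the charge on C9 at the transition state of the methoxycarbonylamino member, -0.29 e, is more negative than that at the transition state of the formyl member, -0.26 e. C7, the atom that leaves C5, shows a charge of -0.28 e on C7 at the transition state of the methoxycarbonylamino member and a charge of -0.26 e on C7 at the transition state of the formyl member.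

Where does the step end? The reaction energy in electronic energy between the separate, relaxed molecules of the two sides at ωB97M-V/def2-TZVP//B3LYP-D3(BJ)/def2-SVP in the gas phase for the formyl member, -1.7 kcal/mol, is higher than that for the methoxycarbonylamino member, -3.6 kcal/mol. Finally, for you to set beside the barriers above, the barrier in electronic energy above the reactant at its lowest located minimum at B3LYP-D3(BJ)/def2-SVP in the gas phase for the methoxycarbonylamino member, 36.2 kcal/mol, is higher than that for the formyl member, 33.5 kcal/mol.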